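The methyl member: `COc1ccc([C:5]#[N+:6][CH2-:9])cc1.C[C:2]#[CH:7]>>COc1ccc([C:5]2=[N:6][CH2:9][C:2](C)=[CH:7]2)cc1`

The methylthio member: `COc1ccc([C:5]#[N+:6][CH2-:9])cc1.CS[C:2]#[CH:7]>>COc1ccc([C:5]2=[N:6][CH2:9][C:2](SC)=[CH:7]2)cc1`

Read from left to right, both reactions drawn here are of one class: each is a 1,3-dipolar cycloaddition of a nitrile ylide to an alkyne.

One change separates the two: the group on C2 of the alkyne is a methyl group in the methyl member and a methylthio group, attached through sulfur, in the methylthio member. The nitrile ylide is the same molecule in both. It has a para-methoxyphenyl ring on C5, C5 triple-bonded to N6, and N6 bonded to the methylene carbon C9. As drawn, N6 carries a formal plus charge and C9 a formal minus charge. The alkyne is terminal in both members: C7 carries a hydrogen and C2 carries the varied group.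

Two bonds form, C5-C7 and C9-C2, and no bond is drawn as breaking. C7-C2 is a triple bond in the alkyne and a double bond in the product. The varied group sits directly on a reacting atom: C2 takes the new bond to C9. The para-methoxyphenyl ring sits on the other carbon that takes a new bond, C5. In the products, C5 is double-bonded to N6 and the formal charges are gone. Each product is a neutral five-membered ring of one nitrogen and four carbons. Going round it, the atoms are C5, N6, C9, C2 and C7.

Gaps of 1.0 kcal/mol or less are left uncalled; a barrier means, for both members, the height above the separated molecules; electronic energy and the level B3LYP-D3(BJ)/def2-SVP apply to every barrier here; each structure is the one optimised in the gas phase, with the solvent model added by a single-point calculation.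

In the gas phase one finds a barrier of 7.8 kcal/mol for the methyl member and of 2.0 kcal/mol for the methylthio member; between the two lies a gap of 5.8 kcal/mol, the methylthio member being the lower.

In a conductor-like polarizable continuum model of toluene the calculation gives 8.6 kcal/mol for the methyl member and 2.5 kcal/mol for the methylthio member, a gap of 6.1 kcal/mol with the methylthio member as the lower.

The methyl member's barrier moves by +0.8 kcal/mol from the gas phase to the conductor-like model of toluene, the methylthio member's by +0.5 kcal/mol: the gap (the methylthio member's barrier less the methyl member's) goes from -5.8 kcal/mol to -6.1 kcal/mol and so moves by 0.3 kcal/mol.

For the 136 pairs counted in this class, which 153 reactions make up, a barrier's move has a median size of 1.0 kcal/mol, a gap's move one of 0.3 kcal/mol, and eight of ten gaps move by no more than 0.5 kcal/mol; the order that is called in the gas phase, in 99 pairs, stands in the conductor-like model of toluene in 94, is turned round in none and is too close to call in 5; this pair is one of those counted.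

For a further pair of this class, carry the gap over from the gas phase to the conductor-like model of toluene unchanged and allow 0.5 kcal/mol, which covers eight cases of ten; a barrier by itself moves by 1.0 kcal/mol in the median, at least twice as far as a gap (0.3 kcal/mol); what is counted is what the change of medium does to a pair's gap, not the error of the continuum model.

With 0.3 kcal/mol, the move of this pair's gap lies within the allowance of 0.5 kcal/mol; and the order stands: the lower barrier is the methylthio member's in the gas phase and in the conductor-like model of toluene.

How often such an estimate holds was counted on some computed cases of the class; for further cases it may hold less often.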